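Notes to self on this step: `[H]/N=[CH:1]/[NH2:3].[H]/N=[CH:9]/N>>[H]/N=[CH:1]/[C:9](N)=N\[H].[NH3:3]`. Both reactants are the same molecule, `[H]/N=C/N`. In each, the central carbon carries an imine nitrogen, an amino group and one hydrogen. In one molecule the reacting atoms are C1 and its amino nitrogen N3. In the other they are C9 and its hydrogen H9. The products are `[H]/N=C/C(N)=N\[H]` and ammonia, `N`.

Bookkeeping from the drawings. C1-C9 forms and N3-H9 forms. C9-H9 breaks and N3-C1 breaks. The four reacting atoms make a ring of four atoms at the transition state. C9 keeps its own amino group and imine nitrogen in the product, and C1 keeps its imine nitrogen and its hydrogen.

What would one say with only the drawings at hand? The forecaster reasoned that a four-centre arrangement is an awkward one, with the hydrogen having to bridge two atoms at an acute angle. It reasoned that the bond from C9 to its hydrogen should be a strong one to cut, so the forecaster expected a high barrier. The forecaster thought the nitrogen lone pairs could ease positive character at C1, and that the imine nitrogen next to C9 could take up negative character there. On geometry, the forecaster expected the exchange at the heavy atoms to be the more advanced part at the saddle point. It pictured N3-C1 as strongly stretched with much of its bond order gone, while N3-H9 was expected to be long and weakly bonded.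

Bond orders (Wiberg, IAO basis) and IAO charges are ours, at B3LYP-D3(BJ)/def2-SVP on the geometries of the RGD1 data set. The saddle point and the energies are that set's own: electronic energies at B3LYP-D3/TZVP in the gas phase, each side as the set optimised it, each molecule on its own. The set assigned the saddle point to this reaction with a trained classifier, and it reports no path followed from it at a DFT level.

How do the four distances look? The optimised saddle point has lengths of 2.30 Å for C1-C9 and 1.11 Å for N3-H9 and 1.74 Å for C9-H9 and 1.51 Å for N3-C1 at the transition state. For the new bond to hydrogen, the forecast of 1.35 Å for N3-H9 came out 0.24 Å too long. The forecast of 1.95 Å for N3-C1 came out 0.44 Å too long.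

Next question: how far has each bond come in bond order? On the hydrogen side, C9-H9 has made 79% of its change in bond order, and N3-H9 has made 67% of its change in bond order. On the heavy-atom side, C1-C9 has made 27% of its change in bond order, and N3-C1 has made 26% of its change in bond order. Comparing the two breaking bonds directly: the bond order of C9-H9 at the transition state, 0.20, is smaller than that of N3-C1, 0.88. The two bonds at N3: the blind forecast that N3-C1 would be further along than N3-H9 at the transition state does not hold: N3-H9 is further along than N3-C1 at the transition state; by the shares of their change, 67% for N3-H9 and 26% for N3-C1. Where does that put the saddle point between the two sides? On average the four forming and breaking bonds stand at 50% of their change in bond order, and this is a central transition state.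

Now the energies. The climb comes out as a barrier of 68.3 kcal/mol above the separate reactants. Against that number, the blind forecast of 58.0 kcal/mol for the barrier came out 10.3 kcal/mol too low. Setting the two sides against each other, the calculation finds a reaction energy of 1.5 kcal/mol. The way back has a 66.8 kcal/mol reverse barrier above the separate products.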